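`COCC(=O)[N:6]=[S@@:4](C(C)C)[CH2:8][CH:3]=[CH2:1]`

Start with the drawing. S4 carries an isopropyl group, is double-bonded to N6 and holds the allyl chain through C8. N6 carries the methoxyacetyl group. C3 sits in the middle of the allyl chain, and C1 at its far end is a bare methylene end. The reaction as drawn is `COCC(=O)[N:6]=[S@@:4](C(C)C)[CH2:8][CH:3]=[CH2:1]>>COCC(=O)[N:6]([CH2:1][CH:3]=[CH2:8])[S:4]C(C)C`.

As drawn, from left to right, this step is a [2,3] rearrangement of an allyl sulfilimine to an N-allyl sulfenamide.

C1-N6 forms and C8-S4 breaks, while C3-C8 rises to a double bond and C1-C3 drops to a single bond.

The forecaster pictured a synchronised cyclic transition state with no charge localised on carbon. It reasoned that the acyl group on N6 would make N6 a weaker attacker and raise the barrier. It reasoned that the same group would keep the sulfur-carbon bond weak. The isopropyl group on S4 was thought to be a spectator. The open end at C1 should be an easy site for the new bond. The forecaster expected a fairly easy step overall.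

The forecaster expected a clearly downhill reaction too. It reasoned that the reactant would trade a charge-separated sulfur-nitrogen double bond and a weak sulfur-carbon bond for an ordinary sulfur-nitrogen single bond and a strong carbon-nitrogen bond. It thought the change to a divalent sulfur would be a large driving force.

For the height of the climb, unless something else is named, barriers are counted from the reactant at its lowest located minimum and given in electronic energy, in the gas phase, at ωB97M-V/def2-TZVP//B3LYP-D3(BJ)/def2-SVP. The calculation starts from a barrier of 23.9 kcal/mol at ωB97M-V/def2-TZVP//B3LYP-D3(BJ)/def2-SVP in the gas phase, in electronic energy, above the reactant at its lowest located minimum. The blind forecast of 21.0 kcal/mol for the barrier in electronic energy above the reactant at its lowest located minimum at ωB97M-V/def2-TZVP//B3LYP-D3(BJ)/def2-SVP in the gas phase lies 2.9 kcal/mol under the calculated value.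

Now the kinds of energy, one at a time. Zero-point energy brings a barrier of 22.8 kcal/mol at ωB97M-V/def2-TZVP//B3LYP-D3(BJ)/def2-SVP in the gas phase, in electronic energy with zero-point energy, above the reactant at its lowest located minimum. Enthalpy comes out at a barrier of 22.5 kcal/mol at ωB97M-V/def2-TZVP//B3LYP-D3(BJ)/def2-SVP in the gas phase, in enthalpy, above the reactant at its lowest located minimum. The harmonic free energy stands at a barrier of 23.2 kcal/mol at ωB97M-V/def2-TZVP//B3LYP-D3(BJ)/def2-SVP in the gas phase, in free energy (harmonic, 1 atm), above the reactant at its lowest located minimum. Low modes after Grimme give a barrier of 23.1 kcal/mol at ωB97M-V/def2-TZVP//B3LYP-D3(BJ)/def2-SVP in the gas phase, in free energy (low modes after Grimme, 1 atm), above the reactant at its lowest located minimum.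

The standard state of a free energy for a dissolved species fixes the reference concentration at which each species is counted, in place of a reference pressure.

On that footing the harmonic treatment has a barrier of 23.2 kcal/mol at ωB97M-V/def2-TZVP//B3LYP-D3(BJ)/def2-SVP in the gas phase, in free energy (harmonic, 1 M), above the reactant at its lowest located minimum. The Grimme treatment has a barrier of 23.1 kcal/mol at ωB97M-V/def2-TZVP//B3LYP-D3(BJ)/def2-SVP in the gas phase, in free energy (low modes after Grimme, 1 M), above the reactant at its lowest located minimum.

Next, the same geometries at other levels. Keeping the structures of the saddle point and of the minima on both sides as B3LYP-D3(BJ)/def2-SVP gave them, the barrier in electronic energy above the reactant at its lowest located minimum in the gas phase is 16.9 kcal/mol at B3LYP-D3(BJ)/def2-SVP, 18.6 kcal/mol at B3LYP-D3(BJ)/6-31G(d), 23.2 kcal/mol at M06-2X/def2-TZVP, 21.3 kcal/mol at ωB97X-D/def2-SVP and 23.9 kcal/mol at ωB97M-V/def2-TZVP. Taken one at a time, with B3LYP-D3(BJ)/def2-SVP as the reference, B3LYP-D3(BJ)/6-31G(d)//B3LYP-D3(BJ)/def2-SVP gives a barrier, counted from the reactant at its lowest located minimum, that is 1.7 kcal/mol higher, in electronic energy in the gas phase. With B3LYP-D3(BJ)/def2-SVP as the reference, ωB97X-D/def2-SVP//B3LYP-D3(BJ)/def2-SVP gives a barrier, counted from the reactant at its lowest located minimum, that is 4.4 kcal/mol higher, in electronic energy in the gas phase. With B3LYP-D3(BJ)/def2-SVP as the reference, M06-2X/def2-TZVP//B3LYP-D3(BJ)/def2-SVP gives a barrier, counted from the reactant at its lowest located minimum, that is 6.3 kcal/mol higher, in electronic energy in the gas phase.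

Last, where the step leads. The path has a reaction energy of -33.0 kcal/mol at B3LYP-D3(BJ)/def2-SVP in the gas phase, in electronic energy, between the minima at the two ends of the path. It also has a reaction energy of -26.8 kcal/mol at ωB97M-V/def2-TZVP//B3LYP-D3(BJ)/def2-SVP in the gas phase, in electronic energy, between the minima at the two ends of the path. The step shows a reaction energy of -19.6 kcal/mol at ωB97M-V/def2-TZVP//B3LYP-D3(BJ)/def2-SVP in the gas phase, in electronic energy, between the reactant and the product, each at its lowest located minimum. The blind forecast of -23.0 kcal/mol for the reaction energy in electronic energy between the reactant and the product, each at its lowest located minimum at ωB97M-V/def2-TZVP//B3LYP-D3(BJ)/def2-SVP in the gas phase lies 3.4 kcal/mol under the calculated value.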